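`O=[C:5]=[CH2:3].CC(O)[CH:4]=[CH2:1]`

The forecaster reasoned from the structures that two hydrogens on neighbouring carbons of an alkene would pass to the two carbons of a cumulated partner through a cyclic array. It thought that the partner receiving the hydrogens should release energy on becoming an ordinary carbonyl compound, and it thought that turning the double bond into a triple bond should cost a like amount. The forecaster concluded that the step should be about thermoneutral. The barrier, it reasoned, would come from making two hydrogens migrate at once while the donor carbons rehybridize toward linearity. The forecaster judged that the methyl and hydroxyl groups would be spectators. It expected a high barrier. For the geometry, the forecaster pictured C5 as a willing acceptor of hydrogen, so it expected C4-H4 to be stretched beyond its normal length and C5-H4 to be a little longer still. The forecaster argued that the transition state should be central, since it thought the two sides were alike in energy and the two transfers were alike in character.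

Now let us put the structures on the board and name things. We write `O=[C:5]=[CH2:3].CC(O)[CH:4]=[CH2:1]>>O=[CH:5][CH3:3].CC(O)[C:4]#[CH:1]`, and partner A is `[CH2:1]=[CH:4]C(C)O`, which bears C1, H1, C4 and H4, and partner B is `[CH2:3]=[C:5]=O`, which bears C3 and C5. Reading off the drawing, C1-H1 breaks and C4-H4 breaks on one molecule. On the other molecule C3-H1 forms and C5-H4 forms. The reacting atoms at the transition state form a ring of six atoms.

We begin with the hydrogen H4, which travels from C4 to C5. On the side that it leaves, we start with C4-H4 measuring 1.10 Å at the reactant end of the path, and the optimised saddle point has C4-H4 measuring 1.27 Å at the transition state. On this distance, the forecast of 1.36 Å for C4-H4 is 0.09 Å longer than the calculated value and counts as a hit. On the side where H4 arrives, the same structure shows C5-H4 measuring 1.46 Å. The forecast of 1.42 Å for C5-H4 is 0.04 Å shorter than the calculated value and counts as a hit.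

The other hydrogen, H1, goes from C1 to C3. Here we find C1-H1 measuring 1.56 Å and C3-H1 measuring 1.26 Å. The mode that carries the system over the top has a single imaginary frequency of 1228i cm-1.

How far have the four bonds come? A word on definitions: by bond order is meant the Wiberg bond order in the IAO basis, by charge the IAO charge, at B3LYP-D3(BJ)/def2-SVP. For the pair around H1, C1-H1 has covered 67% of the way to its product bond order at the transition state, and C3-H1 has covered 67% of the way to its product bond order. For the pair around H4, C4-H4 has covered 41% of the way to its product bond order, and C5-H4 has covered 40% of the way to its product bond order. Over all four, the four forming and breaking bonds have made 54% of their change in bond order on average. Regarding the position of the saddle point, the blind forecast that the transition state would be central holds: this is a central transition state.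

What does it cost to get there? Our convention for energies: unless something else is named, an energy here is an electronic energy at ωB97M-V/def2-TZVP on geometries from B3LYP-D3(BJ)/def2-SVP in the gas phase, and a barrier is counted from the separated molecules. We can split the climb into the bending of each molecule and what they give back to each other. In that analysis the electronic distortion energy of partner B at B3LYP-D3(BJ)/def2-SVP in the gas phase, 29.7 kcal/mol, is smaller than that of partner A, 66.7 kcal/mol. Against this stands an electronic interaction energy of -34.0 kcal/mol between the two distorted partners at the transition state at B3LYP-D3(BJ)/def2-SVP in the gas phase. On the geometry's own method we get a barrier of 62.5 kcal/mol in electronic energy above the separated molecules at B3LYP-D3(BJ)/def2-SVP in the gas phase. The refined single point yields a barrier of 72.3 kcal/mol in electronic energy above the separated molecules at ωB97M-V/def2-TZVP//B3LYP-D3(BJ)/def2-SVP in the gas phase. For the height of the climb, the blind forecast of 49.0 kcal/mol for the barrier in electronic energy above the separated molecules at ωB97M-V/def2-TZVP//B3LYP-D3(BJ)/def2-SVP in the gas phase lies 23.3 kcal/mol under the calculated value.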